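The reactant `[H]/N=C1/C[C@@H:6]2[CH-:9][N@H+:3]12` is drawn as two fused rings. N3, C6 and C9 make up a three-membered ring, and N3 and C6 belong as well to a four-membered ring that carries an exocyclic imine next to N3. The drawing places a positive formal charge on N3 and a negative formal charge on C9. The product `[H]/N=C1/C[CH:6]=[CH:9][NH:3]1` is a single five-membered ring with no formal charges, in which N3 is bonded to C9 and no longer to C6.

Set side by side, the two drawings leave one bond to be lost. N3-C6 breaks, and it is the bond that belongs to both rings of the reactant, so its loss merges the two rings into one. C9-C6 rises to a double bond. The third bond of the small ring stays a single bond in both drawings. The reacting atoms are thus the three atoms of the small ring, and at the transition state they form a ring of three atoms. The whole event is `[H]/N=C1/C[C@@H:6]2[CH-:9][N@H+:3]12>>[H]/N=C1/C[CH:6]=[CH:9][NH:3]1`.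

How high is the climb to the point where the fused bond gives way? For what comes next, the level is ωB97M-V/def2-TZVP//B3LYP-D3(BJ)/def2-SVP in the gas phase and the energies are given in electronic energy, unless something else is named; a barrier is counted from the minimum at the reactant end of the path. For this ring opening the computed path has a barrier of 10.2 kcal/mol in electronic energy above the minimum at the reactant end of the path at ωB97M-V/def2-TZVP//B3LYP-D3(BJ)/def2-SVP in the gas phase. The charges of the reactant are gone in the product as drawn, and the ends of the path are separated by a reaction energy of -91.8 kcal/mol in electronic energy between the minima at the two ends of the path at ωB97M-V/def2-TZVP//B3LYP-D3(BJ)/def2-SVP in the gas phase. As to where on the path the top lies, the saddle point is central.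

What could have been said of this barrier from related reactions alone?

The class is defined by the bonds that break and change their bond order (N3-C6 breaks, and C9-C6 and N3-C9 change their computed bond order, though the latter bond is single in both drawings), by one reactant molecule and by the RGD1 data set, computed anew at B3LYP-D3(BJ)/def2-SVP; nothing else is shared by rule. The numbers of the class are counted over 33 of the reactions of this class from the RGD1 data set that we have computed anew, drawn by lot, each with a path of our own that joins its two ends.

Over that sample the calculations yield a median barrier of the class of 10.2 kcal/mol in electronic energy above the minimum at the reactant end of the path. The spread around it is marked by a 10th-percentile barrier of the class of 7.0 kcal/mol and a 90th-percentile barrier of the class of 16.2 kcal/mol. The sample also has a median reaction energy of the class of -50.7 kcal/mol in electronic energy.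

Turning to the present case, the class card's estimate of 10.2 kcal/mol for the barrier in electronic energy above the minimum at the reactant end of the path at ωB97M-V/def2-TZVP//B3LYP-D3(BJ)/def2-SVP in the gas phase, made without this reaction, came out exactly right. The test of the card across the sample is a separate matter, described by a mean absolute error of 2.7 kcal/mol for the card's own estimate of the barrier in electronic energy (the median of the other members), each member left out in turn. In the same test, for 61% of the members the left-out estimate lies within two kcal/mol of the calculated barrier.

There remains the geometry of the breaking bond. How stretched is it at the top of the path? The optimised saddle point of this reaction has N3-C6 at 1.77 Å at the transition state. The sample of related reactions has a 10th-percentile N3-C6 length of 1.73 Å at the transition states of the class. For the length, the class card's estimate of 1.84 Å for N3-C6 at the transition state, made without this reaction, came out 0.07 Å too long.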